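`C(=O)(OCC)c1[c:1](sc2CN(CC)CCc21)[NH:2][C:4]([N:6]1[CH2:7]CS[CH2:3]1)=[O:5]`

On N6 sit the ring carbons C3 and C7, and on C4 sit the carbonyl oxygen O5 and the second urea nitrogen, N2. You asked what it takes to swing that ring about C4-N6, and the whole story plays out among these atoms. Here is the molecule: `C(=O)(OCC)c1[c:1](sc2CN(CC)CCc21)[NH:2][C:4]([N:6]1[CH2:7]CS[CH2:3]1)=[O:5]`.

The step is a turn about the bond from carbon to nitrogen of a urea.

Read the ring first. It is a thiazolidine, with C3 standing between N6 and the ring sulfur, while C7 reaches that sulfur through a further methylene. Those different neighbours tell the ring's flanks apart. Across the carbonyl, N2 bears its hydrogen and joins C1 of a thiophene. That thiophene carries an ethyl ester on the carbon beside C1 and is fused to a saturated ring whose nitrogen holds an ethyl group.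

The structures and energies stem from OrbMol v2, which is a neural network potential.

The drawing leaves several things open. Which ring carbon faces O5 at each end of the motion? How far must the ring swing, and does N6 hold its shape on the way? Does C4-N6 stretch, and does the carbonyl respond? Does the other urea bond, N2-C4, take part? And what does the passage cost?

Take the ends first. In the starting form C3 stands on the side of O5, and in the final form C7 does. Follow the labels as you read the angles: O5 is the reference atom, and each dihedral tracks one ring carbon against it. The dihedral angle O5-C4-N6-C7 is about 175° in the starting form, 59° at the top of the barrier and about 0° in the final form. The dihedral angle O5-C4-N6-C3 moves from about 10° in the starting form to -60° at the top of the barrier and to about -175° in the final form. At the top of the barrier both groups on N6 lean toward O5, one on each face of the carbonyl plane.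

Keep an eye on N6 next, the atom that carries the ring. The total of the bond angles around N6 is 359° in the starting form, about 330° at the top of the barrier and 360° in the final form. Turn now to the bonds at C4, the atom shared by all the urea arms. C4-N6 runs from 1.36 Å through 1.44 Å at the top of the barrier to 1.36 Å. The tilt about N2-C4, counted from flat, is about 0° at all three points.

A word on the numbers you are reading. OrbMol v2 stands in for ωB97M-V in def2-TZVPD. In the starting form C4-O5 is 1.22 Å, at the top of the barrier 1.21 Å, in the final form 1.22 Å. Now for the cost.

Counting starts at the first minimum, with gas-phase electronic energy.

The path crosses a saddle point 10.4 kcal/mol above the start.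

The barrier comes from a single initial conformer.

The end minus the start comes to 0.3 kcal/mol, and the two count as level. A last remark concerns the route itself.

Just one of the two paths over the top was computed.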